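What has to be made and broken in `C[O:4][CH2:2][C:9]1(C)C[CH2:8]1>>C[O:4][C:9]1(C)C[CH2:8][CH2:2]1`? C2-C8 forms, O4-C9 forms, C9-C8 breaks and O4-C2 breaks. What changes in this step is this: a carbon-carbon bond forms, a carbon-oxygen bond forms, a carbon-carbon bond breaks and a carbon-oxygen bond breaks; the class of this step holds steps that start from one molecule, taken from two public data sets and computed anew, that share one pattern of such changes with it. The class takes in which changing bonds share an atom and leaves out all else in a structure; in size the members go up to 10 non-hydrogen atoms.

Now, what are you looking at on the left? The reactant is a cyclopropane that is also an ether. Its three-membered ring holds C9, C8 and one unlabelled methylene carbon. C9 is the ring carbon with no hydrogen: it bears a methyl group and the side-chain methylene C2. C2 carries O4, the oxygen of a methoxy group. C8 is a ring methylene with two hydrogens. And on the right? The product is a cyclobutane, `C[O:4][C:9]1(C)C[CH2:8][CH2:2]1`. Its new four-membered ring is C9, C2, C8 and the unlabelled methylene carbon, and C9 now bears O4 as its methoxy group next to the methyl group. What shape do the reacting atoms take at the saddle point? C2, C8, C9 and O4 form a ring of four atoms there.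

Gas phase, electronic energies, barriers from the minimum at the reactant end of the path; the geometries come from B3LYP-D3(BJ)/def2-SVP. 98.5 kcal/mol at M06-2X/def2-TZVP, 93.6 kcal/mol at ωB97M-V/def2-TZVP: this step's barrier moves by -4.9 kcal/mol between the two. The 95 steps of its class computed alike show -1.0 kcal/mol in the median for that change, eight of ten between -2.8 kcal/mol and -0.1 kcal/mol: this step lies under the lower end of that span. The class moves by -1.0 kcal/mol in the median, by less than its allowance; on a single step the median may help or not; for a next step of this class computed alike, add the class's median to its barrier at M06-2X/def2-TZVP and allow 1.8 kcal/mol either way for the barrier at ωB97M-V/def2-TZVP: it held in eight of ten or more of these steps. This step's own two misses: 4.9 kcal/mol with nothing added, 3.9 kcal/mol with the median added (97.5 kcal/mol against 93.6 kcal/mol); the second is outside the allowance. This step is itself among the 95 steps counted.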